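To find the bonds that have to be made and broken, take the atom labels on both sides: `C[C:3]1=[CH:9][C:1](C)(C)[S:2][CH:8]=[CH:5]1>>C/[C:3]([CH:9]=[C:1](C)C)=[CH:5]/[CH:8]=[S:2]`. As drawn, from left to right, this step is a six-electron ring opening of a 2H-thiopyran, in which the bond from sulfur to the saturated ring carbon breaks, to an open-chain thiocarbonyl compound with a cis middle double bond.

On the left is a six-membered ring of sulfur and five carbons, read round as S2, C1, C9, C3, C5, C8, with double bonds at C3-C9 and C5-C8. On the right is an open chain with sulfur at one end and C1 at the other. S2-C1 breaks, and no pair of atoms gets a bond that it lacked on the left. C1-C9 rises to a double bond, C3-C5 rises to a double bond, and S2-C8 rises to a double bond. C3-C9 drops to a single bond, and C5-C8 drops to a single bond. C1 carries two methyl groups and C3 carries one. C9, C5 and C8 each carry one hydrogen. On the right, S2 has C8 as its one partner.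

One set of geometries, optimised at B3LYP-D3(BJ)/def2-SVP, serves both levels; a reaction energy is the difference between the reactant and the product, each at its lowest located minimum; the energies are electronic, in the gas phase. This step's reaction energy is 13.4 kcal/mol at B3LYP-D3(BJ)/def2-SVP and 17.6 kcal/mol at ωB97M-V/def2-TZVP; the shift is +4.2 kcal/mol. For this class (290 counted steps), the same change of level shifts the reaction energy by +5.6 kcal/mol in the median, by +3.8 kcal/mol to +7.0 kcal/mol in eight of ten; among those counted, this step lies inside that span. On a further step of the class, the reaction energy at ωB97M-V/def2-TZVP is estimated as the one at B3LYP-D3(BJ)/def2-SVP plus 5.6 kcal/mol, usually to within 1.8 kcal/mol, as far as that span reaches from the median; the margin tells how well the one level can stand in for the other in this class, not how accurate either is. On this step: 13.4 kcal/mol plus 5.6 kcal/mol gives 19.0 kcal/mol, where ωB97M-V/def2-TZVP gives 17.6 kcal/mol, a gap of 1.4 kcal/mol, inside the margin.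

How often such an estimate holds was counted on some computed cases of the class; for further cases it may hold less often.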